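`N/[CH:8]=[C:1](\N)[C:2](=O)[CH2:9]O`

An amino group sits on each end of the carbon-carbon double bond C1-C8 in the reaction `N/[CH:8]=[C:1](\N)[C:2](=O)[CH2:9]O>>N[CH:8]1[C:2](=O)[C:1]1(N)[CH2:9]O`. C8 bears one amino group and one hydrogen; C1 bears the other amino group and no hydrogen.

Steps of two public data sets, computed anew, with the same pattern of forming, breaking and order-changing bonds between the same elements make up its class.

What else is there in the molecule on the left? It is a neutral open chain of four carbons, running C8, C1, C2, C9, with no ring anywhere. C2, next to C1, is a ketone carbon, doubly bonded to its oxygen. C9, on the other side of C2, is a methylene carbon carrying a hydroxyl group, so C2 holds a hydroxymethyl group. The double bond is drawn with its two amino groups on the same side.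

Which bonds have to change to reach the right-hand side? Two bonds form and one breaks. C9-C2 breaks, and C9-C1 forms in the same step, so the hydroxymethyl group stands on a new carbon. C2-C8 forms as well, and C1-C8 drops to a single bond. Every one of these bonds joins two carbons. The amino groups, the hydroxyl group and the carbonyl oxygen stay on the carbons that held them, and both sides are drawn with the same atoms.

What is new in the molecule on the right? It has a three-membered carbon ring of C1, C2 and C8, with the carbonyl at C2. C1 now bears an amino group and the hydroxymethyl group.

What do the reacting atoms form on the way there? At the saddle point the reacting atoms form a ring of four atoms.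

Barriers from the minimum at the reactant end of the path, in electronic energy, in the gas phase, on geometries optimised at B3LYP-D3(BJ)/def2-SVP.

At B3LYP/def2-SVP this step's barrier is 87.9 kcal/mol, at B3LYP-D3(BJ)/def2-SVP 88.1 kcal/mol: a move by +0.2 kcal/mol.

Over 256 steps of the class, computed alike, that change has a median of -0.5 kcal/mol; its middle eight tenths run from -1.8 kcal/mol to +0.2 kcal/mol: this step lies at the upper edge of that span.

Between B3LYP/def2-SVP and B3LYP-D3(BJ)/def2-SVP the class's median move is small, -0.5 kcal/mol: on a next step of this class computed alike it is the allowance that counts: 1.3 kcal/mol around the barrier at B3LYP/def2-SVP with the median added, as in eight of ten or more of these steps.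

For this step the sum is 87.4 kcal/mol and the barrier at B3LYP-D3(BJ)/def2-SVP 88.1 kcal/mol: 0.7 kcal/mol apart, within the allowance; without the median added the miss is 0.2 kcal/mol; this step is one of the 256 steps counted.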